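In the step `COC(=O)[C:1]#[C:3][CH2:4][O:7][CH:9]=[CH2:2]>>COC(=O)[C:1]([CH2:2][CH:9]=[O:7])=[C:3]=[CH2:4]`, a methyl ester group sits on C1, one end of the carbon-carbon triple bond C1-C3. The other alkyne carbon, C3, is joined to the methylene carbon C4, and C4 bears the ether oxygen O7. The second neighbour of O7 is C9, the inner carbon of a vinyl group whose terminal methylene carbon is C2. As drawn, from left to right, this step is a propargyl Claisen-type [3,3]-sigmatropic rearrangement to an allene. The reactant is an ether with two different carbon arms on O7: a propargyl arm carrying the ester group and an unsubstituted vinyl arm. The atoms C1, C3, C4, O7, C9 and C2 make up an open chain, and its two ends, C1 and C2, are not bonded to each other. One bond forms: C2-C1, which joins these two ends. One bond breaks: O7-C4, which cuts the chain at its middle. The remaining four bonds of the chain change order. C9-O7 rises to a double bond, and C4-C3 rises to a double bond. C2-C9 drops to a single bond, and the triple bond C3-C1 becomes a double bond. At the saddle point the reacting atoms form a ring of six atoms. The product `[CH2:4]=[C:3]=[C:1]([CH2:2][CH:9]=[O:7])C(=O)OC` holds a new carbon-carbon single bond at C1 and an aldehyde group at C9, with O7 now its carbonyl oxygen. C1 keeps the ester group and now bears a two-carbon arm through the methylene carbon C2, and C3 stands between the double bonds to C1 and to C4, the terminal methylene carbon of the allene. Counted from the reactant at its lowest located minimum: electronic energies, gas phase, geometries from B3LYP-D3(BJ)/def2-SVP throughout. 25.5 kcal/mol at B3LYP-D3(BJ)/def2-SVP, 26.3 kcal/mol at B3LYP-D3(BJ)/def2-TZVP: this step's barrier moves by +0.8 kcal/mol between the two. Of its class 112 steps are computed alike: for them that move has a median of -1.1 kcal/mol, and eight of ten lie between -1.8 kcal/mol and +0.3 kcal/mol: this step lies over the upper end of that span. A next step of this class computed alike: its barrier at B3LYP-D3(BJ)/def2-SVP plus the class's median, give or take 1.4 kcal/mol, is what to expect at B3LYP-D3(BJ)/def2-TZVP: it held in eight of ten or more of these steps. Held against this step: the sum, 24.4 kcal/mol, lies 1.9 kcal/mol from the barrier at B3LYP-D3(BJ)/def2-TZVP, 26.3 kcal/mol: outside the allowance.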